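The bonds to be made and broken are read from the reaction as drawn: `O=c1o[cH:2][c:4](C(F)(F)F)[cH:7][cH:6]1.c1ccc([C:9]#[CH:3])nc1>>O=C1O[C@@H:2]2[C:4](C(F)(F)F)=[CH:7][C@H:6]1[CH:3]=[C:9]2c1ccccn1`. As drawn, from left to right, this step is a Diels-Alder reaction of a 2-pyrone with an alkyne. Two bonds form, C6-C3 and C2-C9, and none breaks. The pyrone is a six-membered ring of five carbons and one oxygen. The ring oxygen is bonded to the carbonyl carbon on one side and to C2 on the other; C2 carries a hydrogen and is bonded to C4, which carries the trifluoromethyl group. C4 is bonded to C7, C7 to C6, and C6 to the carbonyl carbon, closing the ring; C7 and C6 each carry a hydrogen. In one drawn form of this ring, C4-C2 and C6-C7 are the double bonds and C7-C4 is a single bond. The reacting ends of this four-carbon unit are C2, next to the ring oxygen, and C6, next to the carbonyl carbon. The alkyne is a pyridine ring with an ethynyl group on the ring carbon next to nitrogen: C9 is bonded to that ring carbon, and C3 is the terminal carbon with its hydrogen. C4-C2 drops to a single bond, C6-C7 drops to a single bond, C7-C4 rises to a double bond, and the C3-C9 triple bond becomes a double bond. The product has a new six-membered carbocycle of C2, C4, C7, C6, C3 and C9, spanned between C2 and C6 by a lactone bridge of the ring oxygen and the carbonyl carbon. C2 now bears hydrogen, oxygen, C4 and C9; C6 bears hydrogen, the carbonyl carbon, C7 and C3. The trifluoromethyl group stays on C4 and the pyridine ring on C9. Both barriers are electronic energies in the gas phase, counted from the separated molecules, on geometries from B3LYP-D3(BJ)/def2-SVP. 14.1 kcal/mol at B3LYP-D3(BJ)/def2-SVP, 19.0 kcal/mol at B3LYP-D3(BJ)/def2-TZVP: this step's barrier moves by +4.9 kcal/mol between the two. Among the 77 steps of its class computed alike the median move is +3.7 kcal/mol; between +3.1 kcal/mol and +4.6 kcal/mol lie eight of ten: this step lies over the upper end of that span. A next step of this class computed alike: its barrier at B3LYP-D3(BJ)/def2-SVP plus the class's median, give or take 0.9 kcal/mol, is what to expect at B3LYP-D3(BJ)/def2-TZVP: it held in eight of ten or more of these steps. This step's own sum, 17.8 kcal/mol, misses its barrier at B3LYP-D3(BJ)/def2-TZVP by 1.2 kcal/mol: more than the allowance; without the median added the miss is 4.9 kcal/mol; this step is one of the 77 steps counted.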